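`C[Si:2](C)(C)[CH2:8][C:3](C1CC1)=[O:4]>>C[Si:2](C)(C)[O:4][C:3](C1CC1)=[CH2:8]`

`COC[C:3](=[O:4])[CH2:8][Si:2](C)(C)C>>COC[C:3]([O:4][Si:2](C)(C)C)=[CH2:8]`

The pair shown is made of two reactions of a single class: from left to right as drawn, a 1,3-shift of a silyl group from carbon to oxygen each time.

The one change between the two structures is a single group: a cyclopropyl ring in the cyclopropyl member, a methoxymethyl group in the methoxymethyl member. On the left-hand side of each reaction stands a ketone with a silyl group on its methylene carbon: C3 is double-bonded to O4 and single-bonded to C8, and C8 carries the trimethylsilyl group through Si2. On the right-hand side stands a silyl enol ether: O4 now carries the trimethylsilyl group through Si2, and C8 is a terminal methylene end. The right-hand side has the new Si2-O4 bond, and the Si2-C8 bond is gone. C8-C3 rises to a double bond, and C3-O4 drops to a single bond. On both sides of each reaction, the changed group stands directly on C3, an atom whose bonds change, with C8 and O4 as its neighbours. In the cyclopropyl member, one carbon of the three-membered ring is bonded to C3. In the methoxymethyl member, a methylene carbon is bonded to C3, and the ether oxygen stands two bonds from C3.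

Either member's reaction energy is a difference between the reactant and the product, each at its lowest located minimum: right-hand side less left-hand side; only the medium changes; the reaction energies stay electronic and at B3LYP-D3(BJ)/def2-SVP; reaction energies are ranked with their signs, the more negative being the lower, and not ranked at 1.0 kcal/mol or less apart; structures are not part of the comparison: reactants and products are the gas-phase ones in both media.

In the gas phase the cyclopropyl member shows a reaction energy of -5.8 kcal/mol, the methoxymethyl member one of -8.1 kcal/mol; the two differ by 2.3 kcal/mol, with the methoxymethyl member the lower.

The cyclopropyl member has a reaction energy of -4.8 kcal/mol in a conductor-like polarizable continuum model of toluene, the methoxymethyl member one of -7.1 kcal/mol; the methoxymethyl member's reaction energy is the lower of the two, by 2.3 kcal/mol.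

On paper, the methoxymethyl member's reaction forwards and the cyclopropyl member's backwards add up to an exchange, whose energy is the methoxymethyl member's reaction energy less the cyclopropyl member's.

Between the gas phase and the conductor-like model of toluene the shifts in reaction energy are +1.0 kcal/mol for the cyclopropyl member, +1.0 kcal/mol for the methoxymethyl member: the difference stays at -2.3 kcal/mol, the same to the tenth.

Within the class (196 counted pairs from 185 reactions), the median sizes are 1.0 kcal/mol for the shift of a reaction energy and 0.2 kcal/mol for the change of a difference; in eight pairs out of ten the change stays at 0.4 kcal/mol or less; a lower member is named in the gas phase in 145 pairs; in the conductor-like model of toluene that member stays lower in 143, gives way in none, and the call is too close in 2; this pair is part of that count.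

In the case of one more pair from this class, estimate the difference in the conductor-like model of toluene by the one in the gas phase; eight times out of ten the two lie within 0.4 kcal/mol; of the 145 ranked pairs the ranking survives in 143; single reaction energies are shifted at least twice as much, 1.0 kcal/mol against 0.2 kcal/mol in the median; the counts compare one setting with the other and give no verdict on the continuum model.

The rule holds exactly here: the difference is the same to the tenth at both settings; the ranking is the same both times: the methoxymethyl member lies lower in the gas phase and in the conductor-like model of toluene.

How often such an estimate holds was counted on some computed cases of the class; for further cases it may hold less often.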